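Which groups sit on or next to the reacting atoms in `C/[N+:8]([CH2-:3])=[CH:7]/C#N.CCO[C:5]#[CH:6]>>CCO[C:5]1=[CH:6][C@H:7](C#N)[N:8](C)[CH2:3]1`? The step drawn here, read from left to right, is a 1,3-dipolar cycloaddition of an azomethine ylide to an alkyne.

The ylide is `[CH2-:3]/[N+:8](C)=[CH:7]\C#N`. Its carbon C3 is a methylene end with the formal negative charge. The neighbouring N8 bears the formal positive charge and a methyl group. C7 bears one hydrogen and the cyano group, and a double bond joins it to N8.

What stands opposite the ylide? The alkyne is `[CH:6]#[C:5]OCC`. C5 bears the ethoxy group through its oxygen, C6 bears one hydrogen, and a triple bond joins the two carbons.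

Which bonds are new on the product side? Two bonds form. C7-C6 joins the cyano-bearing carbon to the hydrogen-bearing end of the alkyne, and C3-C5 joins the methylene end to the ethoxy-bearing carbon.

Which bonds are gone? No pair of atoms parts. C6-C5, a triple bond in the alkyne, stands as a double bond in the product, and the carbon-nitrogen double bond of the ylide stands as a single bond.

What is the product? It is `CCO[C:5]1=[CH:6][C@H:7](C#N)[N:8](C)[CH2:3]1`, a five-membered ring of C3, C5, C6, C7 and N8 with no formal charges. C7 carries four different substituents and is drawn as a stereocentre of one defined configuration.

Electronic energies in the gas phase are used throughout; a reaction energy is the difference between the separate, relaxed molecules of the two sides; both levels are run on one set of geometries, from B3LYP-D3(BJ)/def2-SVP. From B3LYP-D3(BJ)/def2-SVP to B3LYP-D3(BJ)/def2-TZVP this step's reaction energy goes from -83.3 kcal/mol to -76.6 kcal/mol, a shift of +6.7 kcal/mol. Over 482 counted steps of this class, shifts run from +5.8 kcal/mol to +8.2 kcal/mol in eight cases of ten, with a median of +7.2 kcal/mol; this step is among those counted and lies inside that span. As to a further step of the class, the class's rule gives that step's reaction energy at B3LYP-D3(BJ)/def2-TZVP as the one at B3LYP-D3(BJ)/def2-SVP plus 7.2 kcal/mol, with a margin of 1.4 kcal/mol, as far as that span reaches from the median; it is the shift's spread that the margin measures: how near either level comes to the true value is another matter. This step by the rule: -83.3 kcal/mol plus 7.2 kcal/mol comes to -76.1 kcal/mol, where B3LYP-D3(BJ)/def2-TZVP gives -76.6 kcal/mol; the two values lie 0.5 kcal/mol apart, inside the margin. On the same geometries the more reliable ωB97M-V/def2-TZVP gives this step a reaction energy of -87.8 kcal/mol.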